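Read the two partners from their substituents. The azide `C=C[N:9]=[N+:6]=[N-:3]` is a chain of three nitrogens: N9 carries a vinyl group, N6 bears the formal positive charge, and N3, at the free end, bears the formal negative charge. The alkyne `C[C:7]#[C:1]COC(C)=O` has its triple bond between C1 and C7; C1 carries a methylene group with an acetate ester on it, and C7 carries a methyl group. The ester oxygen sits one methylene away from C1, so no heteroatom is bonded directly to either alkyne carbon. Both ends of the triple bond bear a carbon substituent and no hydrogen, and the two substituents differ. The step as drawn is `C=C[N:9]=[N+:6]=[N-:3].CC(=O)OC[C:1]#[C:7]C>>C=C[n:9]1[n:6][n:3][c:7](C)[c:1]1COC(C)=O`. The step drawn here, read from left to right, is a 1,3-dipolar cycloaddition of an azide to an alkyne.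

Two bonds form in this drawing: N9-C1 and N3-C7. The nitrogen with the vinyl group is paired with the carbon bearing the ester side chain, and the free nitrogen end with the carbon bearing the methyl group. The product `C=C[n:9]1[n:6][n:3][c:7](C)[c:1]1COC(C)=O` has a five-membered ring of three nitrogens and two carbons, and every atom of both reactants is still there. Its three substituents are the vinyl group on N9, the methyl group on C7 and the ester side chain on C1.

The level here is B3LYP-D3(BJ)/def2-SVP in the gas phase and the kind of energy electronic energy, save where another is named; a barrier is measured from the complex of the two partners. Bond orders are Wiberg bond orders in the IAO basis. The path runs in one stage.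

Take the pairs that are to be joined, N9 with C1 and N3 with C7: at 3% of the stretch of the path in which the bonds change the electronic energy at B3LYP-D3(BJ)/def2-SVP in the gas phase is 14.7 kcal/mol above the complex of the two partners, with N9-C1 at 2.45 Å (bond order 0.07), N3-C7 at 2.51 Å (0.07). N9 and N3 are the two ends of the azide chain, and C1 and C7 are the two ends of the triple bond.

Where on this path does the transition state lie? The transition state lies at 30% of the stretch of the path in which the bonds change. How high does it stand? The computed climb is a barrier above the complex of the two partners, in electronic energy at B3LYP-D3(BJ)/def2-SVP in the gas phase that comes to 20.6 kcal/mol. Right beside it stands a barrier above the complex of the two partners, in electronic energy at ωB97M-V/def2-TZVP//B3LYP-D3(BJ)/def2-SVP in the gas phase that comes to 24.7 kcal/mol. Where do N9-C1 and N3-C7 stand at that point in their change in bond order? At the transition state the two forming bonds stand, on average, at 22% of their change in bond order; under 40% counts as early and over 60% as late, so it is early; the per cent of the stretch measures something else, the place on the way.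

Look once more at N9-C1 and N3-C7: at 99% of the stretch of the path in which the bonds change the electronic energy at B3LYP-D3(BJ)/def2-SVP in the gas phase is 43.5 kcal/mol below the complex of the two partners, with N9-C1 at 1.46 Å (bond order 1.14), N3-C7 at 1.38 Å (1.26). The path goes on beyond the point at 99% of that stretch: the energy there is still 22.8 kcal/mol above the minimum at the product end of the path. The calculation gives a reaction energy of -66.3 kcal/mol between the minima at the two ends of the path, in electronic energy at B3LYP-D3(BJ)/def2-SVP in the gas phase.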